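In `O=C1CC[N+:6](=[CH2:9])[N-:1]1.Clc1ccc([C:7]#[CH:4])cc1>>O=C1CC[N:6]2[CH2:9][CH:4]=[C:7](c3ccc(Cl)cc3)[N:1]12`, N1 carries the formal negative charge and stands next to the ring carbonyl, while N6 carries the formal positive charge and a double bond to the methylene end C9. On the alkyne, C7 bears the chlorophenyl ring and C4 bears a hydrogen.

As drawn, from left to right, this step is a 1,3-dipolar cycloaddition of an azomethine imine to an alkyne. C9-C4 and N1-C7 are the new bonds, and C9-N6 drops to a single bond. C4-C7 is drawn triple on the left and double on the right. The product as drawn has two five-membered rings that share a nitrogen-nitrogen bond.

How hard should the climb be, judged from the structures alone? The forecaster reasoned that the negative charge on N1 would be only partly spread into the carbonyl. That should keep the azomethine imine reactive. The forecaster argued that an alkyne would be somewhat less reactive than an electron-poor alkene. It reasoned that conjugation with the aryl ring would compensate.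

And how much energy should the step release? The forecaster reasoned that two pi bonds would become two sigma bonds. It expected the separation of the drawn charges to be relieved. It also expected the remaining double bond to be conjugated with the aryl ring and N1. A strongly negative reaction energy should follow.

How high is the barrier once energies enter? Here, what follows is electronic energy at ωB97M-V/def2-TZVP on geometries from B3LYP-D3(BJ)/def2-SVP in the gas phase, with each barrier counted from the separated molecules, wherever nothing else is named. The calculation finds a barrier of 8.9 kcal/mol at ωB97M-V/def2-TZVP//B3LYP-D3(BJ)/def2-SVP in the gas phase, in electronic energy, above the separated molecules. On the height of this climb, the blind forecast of 14.0 kcal/mol for the barrier in electronic energy above the separated molecules at ωB97M-V/def2-TZVP//B3LYP-D3(BJ)/def2-SVP in the gas phase turned out 5.1 kcal/mol too high.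

From where is the climb counted? The two partners also form a complex, a second starting point, and from that minimum the calculation has a barrier of 17.4 kcal/mol at ωB97M-V/def2-TZVP//B3LYP-D3(BJ)/def2-SVP in the gas phase, in electronic energy, above the complex of the two partners. For the gap between the two zeros, counted from the complex of the two partners the barrier in electronic energy at B3LYP-D3(BJ)/def2-SVP in the gas phase is 10.2 kcal/mol higher than counted from the separated molecules. Keep basis-set superposition in mind: with a double-zeta basis, partners that sit close use each other's basis functions, so the complex and the saddle point both come out a few kcal/mol too low relative to the separated molecules.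

What do other levels give for the same saddle point? On the geometries optimised at B3LYP-D3(BJ)/def2-SVP, the saddle point's and those of the minima on both sides, the barrier in electronic energy above the separated molecules in the gas phase comes to 3.1 kcal/mol at B3LYP-D3(BJ)/def2-SVP, 10.1 kcal/mol at M06-2X/def2-TZVP, 5.7 kcal/mol at PBE0-D3(BJ)/def2-TZVP, 8.5 kcal/mol at ωB97X-D/6-311+G(d,p) and 8.9 kcal/mol at ωB97M-V/def2-TZVP. Each can also be set against the level of the geometries. First, from B3LYP-D3(BJ)/def2-SVP to M06-2X/def2-TZVP//B3LYP-D3(BJ)/def2-SVP the barrier, counted from the separated molecules, rises by 7.0 kcal/mol; both barriers are in electronic energy in the gas phase. Next, from B3LYP-D3(BJ)/def2-SVP to PBE0-D3(BJ)/def2-TZVP//B3LYP-D3(BJ)/def2-SVP the barrier, counted from the separated molecules, rises by 2.6 kcal/mol; both barriers are in electronic energy in the gas phase. Lastly, from B3LYP-D3(BJ)/def2-SVP to ωB97X-D/6-311+G(d,p)//B3LYP-D3(BJ)/def2-SVP the barrier, counted from the separated molecules, rises by 5.4 kcal/mol; both barriers are in electronic energy in the gas phase.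

A continuum medium comes at the end of this survey. For one medium, going from the gas phase to a conductor-like polarizable continuum model of acetonitrile at B3LYP-D3(BJ)/def2-SVP, in electronic energy, raises the barrier, counted from the separated molecules, by 4.4 kcal/mol, and going from the gas phase to the SMD (solvation model based on density) continuum model of acetonitrile at B3LYP-D3(BJ)/def2-SVP, in electronic energy, raises the barrier, counted from the separated molecules, by 3.8 kcal/mol. For the other, going from the gas phase to a conductor-like polarizable continuum model of toluene at B3LYP-D3(BJ)/def2-SVP, in electronic energy, raises the barrier, counted from the separated molecules, by 2.4 kcal/mol, and going from the gas phase to the SMD (solvation model based on density) continuum model of toluene at B3LYP-D3(BJ)/def2-SVP, in electronic energy, raises the barrier, counted from the separated molecules, by 2.1 kcal/mol.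

Where does the step lead? The path ends with a -49.7 kcal/mol reaction energy at ωB97M-V/def2-TZVP//B3LYP-D3(BJ)/def2-SVP in the gas phase, in electronic energy, between the minima at the two ends of the path. The geometry's own level gives a -49.9 kcal/mol reaction energy at B3LYP-D3(BJ)/def2-SVP in the gas phase, in electronic energy, between the minima at the two ends of the path. The separated molecules show a -58.2 kcal/mol reaction energy at ωB97M-V/def2-TZVP//B3LYP-D3(BJ)/def2-SVP in the gas phase, in electronic energy, between the separate, relaxed molecules of the two sides. The blind forecast of -52.0 kcal/mol for the reaction energy in electronic energy between the separate, relaxed molecules of the two sides at ωB97M-V/def2-TZVP//B3LYP-D3(BJ)/def2-SVP in the gas phase turned out 6.2 kcal/mol too high.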